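`C1CO[B:6]([CH3:2])O1.C1CC1[C:4](=[O:7])[OH:3]`

Question: when `[CH3:2][B:6]1OCCO1` meets a carboxylic acid and methane leaves, what does exchanging the cyclopropyl group on C4 for a 3-nitrophenyl group do to the barrier and to the transition state?

The ring of six reacting atoms runs B6, O7, C4, O3, H3, C2 and back to B6, as the reaction of the cyclopropyl member has it: `C1CO[B:6]([CH3:2])O1.C1CC1[C:4](=[O:7])[OH:3]>>[CH4:2].C1CO[B:6]([O:7][C:4](C2CC2)=[O:3])O1`. Two bonds form, B6-O7 and C2-H3, and two break, B6-C2 and H3-O3. Around C4, O3-C4 rises to a double bond and C4-O7 drops to a single bond. The acid of this member is `[O:7]=[C:4]([OH:3])C1CC1`; the other member starts from `[O:7]=[C:4]([OH:3])c1cccc([N+](=O)[O-])c1`. Only the group on C4 differs between them. That group stands on a ring atom that forms and breaks no bond as drawn, and this atom is joined to O3 and O7, which both do. In both acids the carbon attached to C4 belongs to a ring of its own, of three atoms in one and six in the other, and the nitro group stands meta to C4.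

Three questions are open. How high is the barrier with each group? How far has each of the four bonds come at the transition state? Where does each reaction end?

The barrier comes next. The setting, unless another is named: electronic energy, ωB97M-V/def2-TZVP//B3LYP-D3(BJ)/def2-SVP, the gas phase, with a barrier measured from the separated molecules. The cyclopropyl member has a barrier of 25.2 kcal/mol in electronic energy above the separated molecules at ωB97M-V/def2-TZVP//B3LYP-D3(BJ)/def2-SVP in the gas phase for the cyclopropyl member. The 3-nitrophenyl member comes to a barrier of 26.2 kcal/mol in electronic energy above the separated molecules at ωB97M-V/def2-TZVP//B3LYP-D3(BJ)/def2-SVP in the gas phase for the 3-nitrophenyl member. Side by side, the barrier in electronic energy above the separated molecules at ωB97M-V/def2-TZVP//B3LYP-D3(BJ)/def2-SVP in the gas phase of the 3-nitrophenyl member lies 1.1 kcal/mol above that of the cyclopropyl member.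

Now the transition state of each member, bond by bond. The bond orders are of Wiberg's kind, in the IAO basis, at B3LYP-D3(BJ)/def2-SVP. The carbon bearing the group is joined to O7, and the next bond to ask about is B6-O7. Take the two bonds at boron. At the transition state of the cyclopropyl member, B6-O7 is further along than B6-C2, and at the transition state of the 3-nitrophenyl member, B6-C2 is less advanced than B6-O7. Now B6-O7 against C2-H3, the two bonds that form. At the transition state of the cyclopropyl member, C2-H3 is less advanced than B6-O7, and at the transition state of the 3-nitrophenyl member, B6-O7 is further along than C2-H3. H3-O3 is the bond that breaks at the other oxygen on C4. At the transition state of the cyclopropyl member, B6-O7 is further along than H3-O3, and at the transition state of the 3-nitrophenyl member, H3-O3 is less advanced than B6-O7. That leaves the two bonds at C2, the methyl carbon. B6-C2 and C2-H3 are about equally far along at the transition state of the cyclopropyl member, and at the transition state of the 3-nitrophenyl member, B6-C2 and C2-H3 are about equally far along.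

Distances and overall progress come next. The two members are about the same in the B6-O7 distance, the C2-H3 distance, the B6-C2 distance, the H3-O3 distance, the mean share of their change in bond order that the four forming and breaking bonds have made and the synchronicity, all at the transition state. As for the place of the saddle point on the path, the transition state is central in both members.

Each reaction ends in methane and a boron compound with B6 on O7, `O=C(OB1OCCO1)C1CC1` for the cyclopropyl member and `O=C(OB1OCCO1)c1cccc([N+](=O)[O-])c1` for the 3-nitrophenyl member. At the end of the path, the reaction energy in electronic energy between the separate, relaxed molecules of the two sides at ωB97M-V/def2-TZVP//B3LYP-D3(BJ)/def2-SVP in the gas phase for the cyclopropyl member, -18.5 kcal/mol, and that for the 3-nitrophenyl member, -19.0 kcal/mol, are about the same.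

The answer ends with a second pair of barriers: the barrier in electronic energy above the separated molecules at B3LYP-D3(BJ)/def2-SVP in the gas phase for the cyclopropyl member, 21.0 kcal/mol, is lower than that for the 3-nitrophenyl member, 22.3 kcal/mol.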